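`CC(C)Oc1cccc[c:5]1-[c:7]1[n:1][o:4][c:2](=O)[o:6]1`

A: Start with the drawing. The ring has five atoms: C7, N1, O4, C2 and O6. C7 carries the aryl group through C5, and the ring carbon next to C5 bears an isopropoxy group. C7 is bonded to N1 and O6, N1 is bonded to O4, and C2 sits between O4 and O6 with a carbonyl oxygen of its own.

B: And the reaction?

A: `CC(C)Oc1cccc[c:5]1-[c:7]1[n:1][o:4][c:2](=O)[o:6]1>>CC(C)Oc1cccc[c:5]1[N:1]=[C:7]=[O:6].O=[C:2]=[O:4]`

B: What kind of step is that?

A: As drawn, from left to right, this step is a loss of carbon dioxide from a dioxazolone to an isocyanate (the Lossen type).

B: Which bonds change?

A: C5-N1 forms. C5-C7, N1-O4 and C2-O6 break. On the right, C5 carries N1, and N1, C7 and O6 make up the isocyanate group. C2 departs with O4 and its carbonyl oxygen as carbon dioxide.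

B: What would one expect from the structures alone?

A: The forecaster reasoned that everything would hinge on the weak N1-O4 link between two electronegative atoms. It expected a single transition state with the rupture of N1-O4 as its main event. The aryl shift and the loss of carbon dioxide would then come as a cascade.

B: And the two bonds at C5?

A: C5-N1 and C5-C7 should change together, with neither ahead.

B: Where would the saddle sit, and what shape would the path have?

A: The forecaster expected a transition state roughly midway in geometry. The path should still have two distinguishable stages. The forecaster judged the height from the heating such rings would need, which would be mild.

B: Then follow the path. What are the terms?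

A: The bond orders are of Wiberg's kind, in the IAO basis and the charges are IAO charges. Barriers are counted from the minimum at the reactant end of the path; unless something else is named they are given in electronic energy, in the gas phase, at B3LYP-D3(BJ)/def2-SVP.

B: Where do N1-O4 and C2-O6 stand partway along?

A: 24% into the stretch of the path in which the bonds change, the electronic energy at B3LYP-D3(BJ)/def2-SVP in the gas phase stands at 35.0 kcal/mol above the minimum at the reactant end of the path; C5-N1 is 2.20 Å long (bond order 0.11), C5-C7 is 1.51 Å long (0.91), N1-O4 is 1.83 Å long (0.54), C2-O6 is 1.86 Å long (0.43).

B: Where does the transition state lie?

A: The transition state comes at 33% of the stretch of the path in which the bonds change. The blind forecast that the transition state would be central holds: judged by how far the bond changes have come at the transition state, 44% on average (under 40% early, over 60% late), the transition state is central; the per cent of the stretch says where it lies on the way, which is another measure.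

B: Do the bonds change together or one after the other?

A: Along the path C5-N1 lags behind N1-O4, and along the path C2-O6 changes before C5-C7. For the pair C5-N1 and C5-C7, the blind forecast that the two bonds would change together along the path is left without a verdict here. As to the shape of the path, the forecast that the path would run in two stages does not hold: along the path the bonds change in one stage.

B: How high is the climb?

A: The calculation gives a barrier in electronic energy above the minimum at the reactant end of the path at ωB97M-V/def2-TZVP//B3LYP-D3(BJ)/def2-SVP in the gas phase that comes to 41.8 kcal/mol. Beside it stands a barrier in electronic energy above the minimum at the reactant end of the path at B3LYP-D3(BJ)/def2-SVP in the gas phase that comes to 38.1 kcal/mol. The blind forecast of 32.0 kcal/mol for the barrier in electronic energy above the minimum at the reactant end of the path at B3LYP-D3(BJ)/def2-SVP in the gas phase came out 6.1 kcal/mol too low.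

B: And C5-N1 and C5-C7 at the far side of the saddle?

A: 98% into the stretch of the path in which the bonds change, the electronic energy at B3LYP-D3(BJ)/def2-SVP in the gas phase stands at 18.9 kcal/mol below the minimum at the reactant end of the path; C5-N1 is 1.45 Å long (bond order 0.93), C5-C7 is 2.05 Å long (0.08), N1-O4 is 2.75 Å long (0.00), C2-O6 is 2.55 Å long (0.01). The point at 98% of that stretch is not the path's end: its energy stands 31.3 kcal/mol above the minimum at the product end of the path. The step has a -50.2 kcal/mol reaction energy in electronic energy between the minima at the two ends of the path at B3LYP-D3(BJ)/def2-SVP in the gas phase.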